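The reaction as drawn, `C/[N:5]=[N+:3](\C)[N-:9]C(=O)C(F)(F)F.C[C:7](C)=[CH2:8]>>C[N:5]1[N:3](C)[N:9](C(=O)C(F)(F)F)[C:7](C)(C)[CH2:8]1`, carries one methyl group on N5, one on N3, a trifluoroacetyl group on N9 and two methyl groups on C7. As drawn, from left to right, this step is a 1,3-dipolar cycloaddition of an azimine to an alkene. The azimine `C/[N:5]=[N+:3](\C)[N-:9]C(=O)C(F)(F)F` is an open chain of three nitrogen atoms, with N3 in the middle carrying the formal positive charge. N5 is joined to N3 by a double bond, while N9, at the other end of the chain, is joined to N3 by a single bond and carries the formal negative charge. The carbonyl carbon of the trifluoroacetyl group is bonded directly to N9, and that carbon in turn bears the trifluoromethyl group. The alkene `C[C:7](C)=[CH2:8]` has its double bond between C7 and C8: C7 is the disubstituted end, and C8 is a methylene end with two hydrogens. Two new bonds form: N5-C8 joins the methyl-bearing end of the chain to the methylene end of the alkene, and N9-C7 joins the acylated end of the chain to the disubstituted carbon. N5-N3 drops to a single bond, and C8-C7 drops to a single bond. The product `C[N:5]1[CH2:8][C:7](C)(C)[N:9](C(=O)C(F)(F)F)[N:3]1C` holds a new ring of five atoms, three nitrogens and two carbons, and carries no formal charges. In it C7 is a quaternary carbon bonded to N9, and C8 is a methylene group bonded to N5. In this class two molecules meet at the saddle point; level, geometries and harmonic frequencies: B3LYP-D3(BJ)/def2-SVP, gas phase; both barriers count from the separated molecules. A barrier with zero-point energy is the electronic barrier plus the change in the energy that vibrations retain at absolute zero. This step's barrier goes from 7.0 kcal/mol in electronic energy to 8.3 kcal/mol with zero-point energy: by +1.3 kcal/mol. Among 198 steps of this class the correction runs from +1.2 kcal/mol to +2.0 kcal/mol in four cases of five, with +1.6 kcal/mol as its median; the step told here lies inside that range. For a further step of the class: its electronic barrier plus 1.6 kcal/mol, margin 0.4 kcal/mol: enough in at least four of five counted steps. Checked on this step itself: 8.6 kcal/mol from the rule, 8.3 kcal/mol from the calculation, a distance of 0.3 kcal/mol, inside the margin. B3LYP-D3(BJ)/def2-SVP puts this step's electronic barrier too low: on the same geometries ωB97M-V/def2-TZVP gives 14.7 kcal/mol.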